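Student: When this azide meets the substituted cyclopentene, which way round can it add, and what does each orientation involve?

Tutor: Let us begin with what the two ways round have in common. The partners are the same in both, `C=C[N:6]=[N+:1]=[N-:9]` and `C1C[CH:8]=[C:2](C2OCCO2)C1`. In the azide the chain of nitrogens runs N6, N1, N9: N6 carries the vinyl group, N1 stands in the middle, and N9 is the free end. The other partner is a carbon ring of five atoms that holds the double bond C2-C8. C8 carries a hydrogen, and C2 carries the dioxolane ring, a further ring of five atoms, two of them oxygen.

Each end nitrogen bonds to one alkene carbon, whichever way round the azide adds. A new ring then closes from N6, N1, N9, C2 and C8, and it shares C2-C8 with the carbon ring. In both products C2-C8 drops to a single bond and N6-N1 drops to a single bond. The vinyl group stays on N6, and the dioxolane ring stays on C2.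

The fork lies in which nitrogen meets which carbon. Path 2 is drawn as `C=C[N:6]=[N+:1]=[N-:9].C1C[CH:8]=[C:2](C2OCCO2)C1>>C=C[N:6]1[N:1]=[N:9][C@H:8]2CCC[C@@:2]12C1OCCO1`, and here N6-C2 forms and N9-C8 forms. Path 1 is drawn as `C=C[N:6]=[N+:1]=[N-:9].C1C[CH:8]=[C:2](C2OCCO2)C1>>C=C[N:6]1[N:1]=[N:9][C@:2]2(C3OCCO3)CCC[C@H:8]12`, and here N6-C8 forms and N9-C2 forms. On path 2 the nitrogen with the vinyl group is joined to the carbon with the dioxolane ring. On path 1 that carbon is joined to the free end N9.

Before we follow the paths, a word on terms: bond orders are Wiberg bond orders in the IAO basis and charges are IAO charges, at B3LYP-D3(BJ)/def2-SVP. Now we have three questions. How far have the new bonds come at each transition state? What barrier does each path have? And what sets the two transition states apart?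

At each transition state the reacting atoms form a ring of five atoms. Start with path 2, where N6-C2 stands at 28% of its change in bond order at the transition state of path 2, and N9-C8 stands at 34% of its change in bond order. Now path 1, where N6-C8 stands at 30% of its change in bond order at the transition state of path 1, and N9-C2 stands at 33% of its change in bond order. Placed along the whole route, the transition state is early in both paths.

With the bonds in view, we can turn to energies, and what follows is electronic energy at ωB97M-V/def2-TZVP on geometries from B3LYP-D3(BJ)/def2-SVP in the gas phase, with each barrier counted from the separated molecules, wherever nothing else is named. In the calculation, going from path 1 to path 2 lowers the barrier in electronic energy above the separated molecules at ωB97M-V/def2-TZVP//B3LYP-D3(BJ)/def2-SVP in the gas phase by 1.7 kcal/mol, from 17.8 kcal/mol to 16.1 kcal/mol. Path 2 is favoured over path 1, of the paths computed.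

The two products have their own energies, and computed for them, the reaction energy in electronic energy between the separate, relaxed molecules of the two sides at ωB97M-V/def2-TZVP//B3LYP-D3(BJ)/def2-SVP in the gas phase on path 1, -39.8 kcal/mol, is lower than that on path 2, -37.3 kcal/mol.

What about charge at the two saddle points? At the nitrogen ends, the two paths are about the same in the charge on N6 and the charge on N9, all at the transition state. The alkene carbons are where the two paths part, each carbon meeting a different nitrogen. Path 2 shows 0.03 e on C2 at the transition state of path 2 and -0.14 e on C8. Path 1 shows -0.09 e on C8 at the transition state of path 1 and -0.02 e on C2.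

One last look at the two transition states: the barrier in electronic energy above the separated molecules at B3LYP-D3(BJ)/def2-SVP in the gas phase on path 2, 8.8 kcal/mol, is lower than that on path 1, 10.8 kcal/mol.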